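Start with the bonds that have to be made and broken, and read them off the reaction as drawn: `COC(=O)[c:4]1[n:2][n:6][cH:11][n:8][n:3]1.CO[C:7]#[C:5]C>>COC(=O)[C@:4]12[N:2]=[N:6][C@H:11]([N:8]=[N:3]1)[C:5](C)=[C:7]2OC`.

The step drawn here, read from left to right, is a Diels-Alder reaction of an azine with an alkyne.

What are you looking at on the left? The first molecule is a six-membered ring of four nitrogens and two carbons, a tetrazine. Its ring carbons are C4 and C11: C4 is joined to N2 and N3, and C11 to N6 and N8. C4 carries a methyl ester group, and C11 carries a hydrogen. The second molecule is an alkyne, with C7 and C5 as the two carbons of its triple bond. And what sits on those two? C7 carries a methoxy group, and C5 carries a methyl group.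

On the right you have one bicyclic molecule, with C4 and C11 as its bridgeheads and with N2-N6, N3-N8 and C7-C5 as its bridges. Which bonds are new? Two bonds form: C4-C7 joins the ester-bearing carbon to the methoxy-bearing carbon, and C11-C5 joins the hydrogen-bearing carbon to the methyl-bearing carbon. Which bonds are gone? As drawn, no bond is lost outright. C7-C5 drops to a double bond. C4-N2, C4-N3, N6-C11 and N8-C11 each drop to a single bond. N2-N6 and N3-N8 each rise to a double bond.

All energies are electronic energies in the gas phase; a reaction energy is the difference between the separate, relaxed molecules of the two sides; both levels are run on one set of geometries, from B3LYP-D3(BJ)/def2-SVP.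

At M06-2X/def2-TZVP this step's reaction energy is -42.9 kcal/mol; at ωB97M-V/def2-TZVP it is -47.6 kcal/mol; the shift is -4.7 kcal/mol.

Over 182 counted steps of this class, the median shift is -3.1 kcal/mol and eight of ten fall between -4.0 kcal/mol and -2.2 kcal/mol; this step, one of those counted, lies under that span.

With a further step of this class in hand, the estimate of the reaction energy at ωB97M-V/def2-TZVP is the value at M06-2X/def2-TZVP less 3.1 kcal/mol; 0.9 kcal/mol is the margin, that span's farthest reach from its median; the margin is on the shift between the two levels alone, not on how accurate either level is.

Applied to this step, the rule turns -42.9 kcal/mol into -46.0 kcal/mol (less 3.1 kcal/mol); the calculation at ωB97M-V/def2-TZVP has -47.6 kcal/mol; the two values lie 1.6 kcal/mol apart, outside the margin; without the median shift the two values lie 4.7 kcal/mol apart.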